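What does the step `C/[N:4]=[CH:8]/[CH-:3][N+:2]#[C:9]c1ccccc1F>>C[n:4]1[cH:8][cH:3][n:2][c:9]1-c1ccccc1F` do at its labelled atoms, and what can be said of its barrier and of the barrier of a further step of its class? The step drawn here, read from left to right, is a ring closure of a C-imidoyl nitrile ylide to an imidazole. The bond to be made is C9-N4, and the drawing shows no bond to be broken. C9-N2 is drawn as a triple bond in the reactant and as a double bond in the product. C8-N4 drops to a single bond, and C3-C8 rises to a double bond. The reactant is an open chain with two formal charges, plus on N2 and minus on C3. N4 bears a methyl group, and C8 and C3 each carry one hydrogen. C3 is bonded to N2. C9 bears a phenyl ring with a fluorine on the carbon next to the point of attachment. The new bond joins N4 and C9, the two ends of the chain, and the product is a neutral five-membered ring. In this ring N4 has three single bonds, to the methyl group, to C8 and to C9. One level serves throughout, B3LYP-D3(BJ)/def2-SVP, and the energies are electronic; every barrier is taken from the reactant at its lowest located minimum; no structure was relaxed in a solvent model: each such model acts on the gas-phase geometries as they are. This step's barrier stands at 2.3 kcal/mol in the gas phase and at 4.5 kcal/mol in a conductor-like polarizable continuum model of acetonitrile: the change of medium shifts the barrier by +2.2 kcal/mol. Taking the 64 counted steps of the class together, this change of medium moves the barrier by +0.9 kcal/mol in the median; +0.4 kcal/mol to +1.3 kcal/mol covers eight of ten steps; this step belongs to those counted and lies above that span. With a further step of the class in view, the estimate of the barrier in the conductor-like model of acetonitrile is the value in the gas phase plus 0.9 kcal/mol, the margin being 0.5 kcal/mol, the span's greatest distance from the median; what the margin covers is the shift's spread among the counted steps, not a model's error; at 0.5 kcal/mol the margin is over half of the median's 0.9 kcal/mol: the rule says which way the barrier shifts rather than how far. Carried out on this step, the rule gives 2.3 kcal/mol plus 0.9 kcal/mol, that is 3.2 kcal/mol, beside 4.5 kcal/mol computed in the conductor-like model of acetonitrile, so that 1.3 kcal/mol lies between the two, outside the margin; had nothing been added, 2.2 kcal/mol would lie between the two.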